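`N#C[C:5]1=[CH:8][CH:1]=[CH:9]C1.N#C[C:4]#[C:2]C#N>>N#C[C@@:5]12C[C@@H:9]([CH:1]=[CH:8]1)[C:2](C#N)=[C:4]2C#N`

`C[C:5]1=[CH:8][CH:1]=[CH:9]C1.N#C[C:4]#[C:2]C#N>>C[C@@:5]12C[C@@H:9]([CH:1]=[CH:8]1)[C:2](C#N)=[C:4]2C#N`

Each of the two reactions drawn here, read from left to right, is a Diels-Alder reaction with an alkyne as the dienophile.

The cyano member and the methyl member share one dienophile, an alkyne whose triple bond joins C4 and C2, with a cyano group on each of these two carbons. They also share the frame of the diene, a cyclopentadiene ring: C5-C8 and C1-C9 are its double bonds, C8-C1 is the single bond between them, and a methylene carbon links C9 back to C5. C5 and C9 are the ends of the diene. In each reaction two bonds form, C5-C4 and C9-C2, and none breaks. C8-C1 rises to a double bond, C5-C8 and C1-C9 each drop to a single bond, and C4-C2 drops to a double bond. The one group that is changed stands on C5: a cyano group in the cyano member, a methyl group in the methyl member. It is therefore bonded directly to an atom that receives a new bond, whereas C9, the other end of the diene, carries a hydrogen. Each product is bicyclic: a ring of six atoms, C5, C8, C1, C9, C2 and C4, is bridged between C5 and C9 by the methylene carbon, with the two cyano groups from the alkyne still on C4 and C2.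

The two barriers have one kind of zero: the separated molecules; the level and the medium stay the same throughout: B3LYP-D3(BJ)/def2-SVP, in the gas phase; no lower barrier is named where the two lie within 1.0 kcal/mol; one set of geometries, from B3LYP-D3(BJ)/def2-SVP, serves both kinds of energy, and the harmonic frequencies come from there too; the free energies are for 298.15 K, each molecule taken as an ideal gas at 1 atm; from two separated molecules a barrier in free energy also counts the free motion that is lost when the two move as one at the saddle point, which the electronic energy leaves out. The cyano member's barrier stands at 12.3 kcal/mol and the methyl member's at 4.4 kcal/mol in electronic energy; between the two lies a gap of 7.9 kcal/mol, the methyl member being the lower. The cyano member comes to a barrier of 24.3 kcal/mol in free energy, the methyl member to one of 16.6 kcal/mol; the gap is 7.7 kcal/mol, and the lower barrier is the methyl member's. The barriers move by +12.0 kcal/mol for the cyano member and by +12.2 kcal/mol for the methyl member between electronic energy and free energy: the gap (the methyl member's barrier less the cyano member's) goes from -7.9 kcal/mol to -7.7 kcal/mol and so moves by 0.2 kcal/mol. Taking the counted pairs of the class together, 67 pairs of 89 reactions, a single barrier moves by a median of 12.2 kcal/mol, the gap of a pair by a median of 0.3 kcal/mol, signs left aside; eight of ten gaps keep within 0.7 kcal/mol; counted over the 44 pairs whose gap is called in electronic energy: the same order in free energy in 41, the other order in none, too close to call in 3; the count holds this pair too. With a further pair of the class in view, the gap in free energy is usually found within 0.7 kcal/mol of the gap in electronic energy; against a gap's 0.3 kcal/mol, a barrier's own median move is 12.2 kcal/mol: twice as much or more; none of these numbers says how accurate the harmonic treatment is. Worked on this pair: a move of 0.2 kcal/mol, within the 0.7 kcal/mol that eight of ten keep; and the order stands: the lower barrier is the methyl member's in electronic energy and in free energy.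

How often such an estimate holds was counted on some computed cases of the class; for further cases it may hold less often.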